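Which bonds change in the step `C[C:5]([O:6][C@@H:1](C1CCC1)[CH:2]=[CH2:4])=[CH2:8]>>C[C:5](=[O:6])[CH2:8][CH2:4]/[CH:2]=[CH:1]\C1CCC1`, and what stands at the reacting atoms? C8-C4 has to be made and O6-C1 has to be broken. As drawn, from left to right, this step is a Claisen-type [3,3]-sigmatropic rearrangement of an allyl vinyl or allyl aryl ether, sulfide or amine. The reactant is an ether in which O6 joins C5 of a vinyl unit to C1 of an allyl unit. C5 bears a methyl group and is double-bonded to the methylene end C8. C1 is a stereocentre bearing one hydrogen, a cyclobutyl group and C2, and C2 is double-bonded to the methylene end C4. At the saddle point the reacting atoms O6, C1, C2, C4, C8 and C5 form a ring of six atoms, in a chair. The product is a ketone. C5-O6 rises to a double bond and C8-C5 drops to a single bond, which makes C5 the carbonyl carbon. C1-C2 rises to a double bond and C2-C4 drops to a single bond; this new alkene is drawn Z, with the cyclobutyl group on C1 and the methylene carbon C4 on C2.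

Measured from the reactant at its lowest located minimum, the two barriers share one level, B3LYP-D3(BJ)/def2-SVP in the gas phase, which also gave geometries and harmonic frequencies; in this class one molecule passes through the saddle point. Vibrations keep half a quantum each even at absolute zero: the zero-point energy; its change on the way to the saddle point goes into the barrier. -0.9 kcal/mol: that is the correction of this step, whose barrier is 26.8 kcal/mol in electronic energy and 25.9 kcal/mol with zero-point energy. 2,211 of this class's steps give a median correction of -1.4 kcal/mol; their middle four fifths span -1.8 kcal/mol to -0.9 kcal/mol; the step told here lies at the upper end of that range. An estimate for a further step of the class: its electronic barrier with 1.4 kcal/mol taken off, give or take 0.5 kcal/mol; at least four counted steps in five bear that out. 26.8 kcal/mol less 1.4 kcal/mol leaves 25.4 kcal/mol; computed: 25.9 kcal/mol; the gap, 0.5 kcal/mol, lies inside the margin.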